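Look first at what is drawn. One partner is plain ethylene, `[CH2:5]=[CH2:3]`, two methylene ends and nothing else on them. The other is a chain of three nitrogens ending in a hydroxyl group, `O/[N:2]=[N:6]/[NH2:8]`. N6 is the middle nitrogen: it is drawn with a double bond to N2, which carries the hydroxyl group, and a single bond to N8, which carries H8 and one further hydrogen. The product is `[H]/[O+]=[N:2]/[N:6]([CH2:3][CH3:5])[NH-:8]`, drawn with a positive formal charge on the oxygen and a negative one on N8.

Which bonds must change? N6-C3 forms, H8-C5 forms, and N8-H8 breaks. C3-C5 and N2-N6 each drop to a single bond, and the bond from N2 to the oxygen rises to a double bond. The reacting atoms H8, C5, C3, N6 and N8 make up a ring of five atoms at the transition state.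

What would one expect from the structures alone? The forecaster reasoned that neither partner carries a group that would help the reaction along. It reasoned that the small ring should suit a joint change of all bonds poorly, and that a product with separated charges should be costly with no medium around it. The barrier was therefore expected to be very high. The forecaster thought the transition state should lie late, with a look of the charge-separated product. The forecaster argued that N8-H8 would have to be disturbed for anything else to happen, so that it should change before H8-C5. The forecaster pictured H8 reaching C5 only once N6 would have drawn C3 in, and it concluded that the path would run in two stages.

Now follow the path itself. Two conventions come first. On the energies: unless something else is named, an energy here is an electronic energy at B3LYP-D3(BJ)/def2-SVP in the gas phase, and a barrier is counted from the complex of the two partners. On the bonds: by bond order is meant the Wiberg bond order in the IAO basis.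

Where do the atoms stand at the reactant end of the stretch? Watch H8, still on N8, and the two gaps to the carbons: 1% into the stretch of the path in which the bonds change, the electronic energy at B3LYP-D3(BJ)/def2-SVP in the gas phase stands at 13.1 kcal/mol above the complex of the two partners; H8-C5 is 2.14 Å long (bond order 0.04), N6-C3 is 2.32 Å long (0.08), N8-H8 is 1.02 Å long (0.86).

Next, look for the top. How high is it? The calculation finds a barrier of 33.1 kcal/mol in electronic energy above the complex of the two partners at B3LYP-D3(BJ)/def2-SVP in the gas phase. On the same geometry the second method yields a barrier of 41.8 kcal/mol in electronic energy above the complex of the two partners at ωB97M-V/def2-TZVP//B3LYP-D3(BJ)/def2-SVP in the gas phase. Concerning the height, the blind forecast of 42.0 kcal/mol for the barrier in electronic energy above the complex of the two partners at B3LYP-D3(BJ)/def2-SVP in the gas phase came out 8.9 kcal/mol too high.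

And where on the path does that top lie? The transition state lies at 50% of the stretch of the path in which the bonds change. The blind forecast that the transition state would be late does not hold: judged by how far the bond changes have come, the transition state is central.

Do the bonds to H8 change one after the other? You can ask where each one reaches its midpoint: N8-H8 is half changed at 50% of the stretch of the path in which the bonds change, and H8-C5 is half changed at 51% of that stretch. As to the sequence, the blind forecast that N8-H8 would change before H8-C5 along the path stays open: the calculation does not settle it. On the shape of the path as a whole, the forecast that the path would run in two stages does not hold: the path has a single stage.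

Finally go to the product end and look at the same three contacts again, with H8 now on the carbon side of the ring: 97% into the stretch of the path in which the bonds change, the electronic energy at B3LYP-D3(BJ)/def2-SVP in the gas phase stands at 6.1 kcal/mol above the complex of the two partners; H8-C5 is 1.10 Å long (bond order 0.90), N6-C3 is 1.60 Å long (0.86), N8-H8 is 1.96 Å long (0.05).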